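`C[Si](C)(C)CC[CH2:3][c:5]1[n:4][o:6][c:2](=O)[o:9]1>>C[Si](C)(C)CC[CH2:3][N:4]=[C:5]=[O:9].O=[C:2]=[O:6]`

`CC(=O)C[CH2:3][c:5]1[n:4][o:6][c:2](=O)[o:9]1>>CC(=O)C[CH2:3][N:4]=[C:5]=[O:9].O=[C:2]=[O:6]`

One class holds both reactions shown: taken from left to right as drawn, either one is a loss of carbon dioxide from a dioxazolone to an isocyanate (the Lossen type).

The single change between the two reactions is one group: the (trimethylsilyl)methyl member carries a (trimethylsilyl)methyl group where the acetyl member carries an acetyl group. On the left-hand side of each reaction stands one molecule, a five-membered ring of C5, N4, O6, C2 and O9, with a carbonyl oxygen on C2 and a chain attached to C5 through its methylene carbon C3. On the right-hand side stand two molecules: the isocyanate, in which the chain ends at C3 bonded to N4, with the sequence N4, C5, O9, and carbon dioxide, built from C2, O6 and the carbonyl oxygen. The right-hand side has one bond that the left-hand side lacks, C3-N4. Three bonds are gone: C3-C5, N4-O6 and C2-O9. In addition, C5-O9 rises to a double bond, and O6-C2 rises to a double bond. On both sides the changed group is joined to an unlabelled methylene carbon, and that carbon is bonded to C3, so one atom stands between the group and the atoms whose bonds change. On the left-hand side C3 links that methylene carbon to the ring; on the right-hand side C3 links it to N4.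

Lower means further towards the negative; at 1.0 kcal/mol or less apart, two reaction energies are too close to call; right-hand side less left-hand side, taken between the separate, relaxed molecules of the two sides: that is either member's reaction energy; the reaction energies compared come from the single level B3LYP-D3(BJ)/def2-SVP, for the gas phase; reactants and products keep the structures optimised at B3LYP-D3(BJ)/def2-SVP, where their harmonic frequencies are computed as well; free energy is meant at 298.15 K, with each molecule as an ideal gas at 1 atm; two product molecules have more free motion than the one reactant had, and only the free energy counts that gain of entropy.

Taken in electronic energy, the reaction energy is -39.0 kcal/mol in the (trimethylsilyl)methyl member's case and -38.7 kcal/mol in the acetyl member's: a difference of 0.3 kcal/mol, too close to call.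

In free energy, -54.2 kcal/mol is computed as the reaction energy of the (trimethylsilyl)methyl member, -52.6 kcal/mol as that of the acetyl member, so that the (trimethylsilyl)methyl member lies 1.6 kcal/mol lower.

On paper, the acetyl member's reaction forwards and the (trimethylsilyl)methyl member's backwards add up to an exchange, whose energy is the acetyl member's reaction energy less the (trimethylsilyl)methyl member's.

The shifts from electronic energy to free energy are -15.2 kcal/mol (the (trimethylsilyl)methyl member) and -13.9 kcal/mol (the acetyl member); the difference was +0.3 kcal/mol and becomes +1.6 kcal/mol: a change of 1.3 kcal/mol.

In this class, where 269 pairs of 190 reactions are counted, a pair's difference changes by a median of 0.3 kcal/mol, against 14.1 kcal/mol for a reaction energy alone, both as sizes; in eight pairs out of ten the change is 0.6 kcal/mol or less; 104 pairs can be ranked in electronic energy, and in free energy the ranking is unchanged in 93, reversed in none and lost, as too close, in 11; this pair was itself counted.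

Given a further pair from this class, the difference in electronic energy serves as the estimate in free energy, to within 0.6 kcal/mol eight times out of ten; the ranking is kept in 93 of 104 ranked pairs; one reaction energy alone shifts by 14.1 kcal/mol in the median, at least double the 0.3 kcal/mol of a difference; the counts compare one setting with the other and give no verdict on the harmonic treatment.

Carried over unchanged, this pair's difference would be off by 1.3 kcal/mol, outside the 0.6 kcal/mol allowed; no ranking can be given in electronic energy; in free energy the (trimethylsilyl)methyl member is the lower.

How often such an estimate holds was counted on some computed cases of the class; for further cases it may hold less often.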